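At the reactant end of the path two separate molecules stand side by side, and the drawing says what has to happen to them: `COC(=O)[C:6]#[N+:1][S-:2].CCC[C:8]#[N:3]>>CCC[c:8]1[s:2][n:1][c:6](C(=O)OC)[n:3]1`. I read this as a ring built from two small molecules by joining their ends. In the left-hand molecule, C6 carries the methyl ester group and is triple-bonded to N1, and N1 carries S2. Formally N1 is positive and S2 is negative. The partner is a plain nitrile: a propyl chain on C8, and C8 triple-bonded to N3.

The right-hand side shows a five-membered ring made of two carbons, two nitrogens and one sulfur. Reading the labels, C6-N3 forms and S2-C8 forms, so two bonds form and none breaks. C6-N1 and N3-C8 are drawn triple on the left and as ring bonds on the right. In the ring, C6 is joined to N1 and N3, C8 is joined to N3 and S2, and S2 stays on N1. The ester group stays on C6 and the propyl chain stays on C8. The formal charges on N1 and S2 are gone on the right-hand side.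

The step drawn here, read from left to right, is a 1,3-dipolar cycloaddition of a nitrile sulfide to a cyano group.

Two conventions apply to everything that comes next. Charges are IAO charges and bond orders are Wiberg bond orders in the IAO basis. The setting, unless another is named: electronic energy, B3LYP-D3(BJ)/def2-SVP, the gas phase, with a barrier measured from the complex of the two partners.

Start with the two pairs of atoms that have to end up bonded, C6 with N3 and S2 with C8. 24% into the stretch of the path in which the bonds change, the electronic energy at B3LYP-D3(BJ)/def2-SVP in the gas phase stands at 14.9 kcal/mol above the complex of the two partners; C6-N3 is 2.09 Å long (bond order 0.25), S2-C8 is 2.83 Å long (0.16).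

Where does the transition state lie? The transition state comes at 29% of the stretch of the path in which the bonds change.

Is that transition state early or late? Judged by how far the bond changes have come at the transition state, 21% on average (under 40% early, over 60% late), the transition state is early; the per cent of the stretch says where it lies on the way, which is another measure.

How high is the climb to it? The calculation gives a barrier that comes to 15.1 kcal/mol in electronic energy above the complex of the two partners at B3LYP-D3(BJ)/def2-SVP in the gas phase. Beside it stands a barrier that comes to 16.3 kcal/mol in electronic energy above the complex of the two partners at ωB97M-V/def2-TZVP//B3LYP-D3(BJ)/def2-SVP in the gas phase.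

Along the path the bonds change in one stage.

Now take C6 and N3, S2 and C8 once more, the atoms that close the ring. 100% into the stretch of the path in which the bonds change, the electronic energy at B3LYP-D3(BJ)/def2-SVP in the gas phase stands at 33.6 kcal/mol below the complex of the two partners; C6-N3 is 1.39 Å long (bond order 1.20), S2-C8 is 1.84 Å long (1.08). The point at 100% of that stretch is not the path's end: its energy stands 7.4 kcal/mol above the minimum at the product end of the path. The step comes with a -41.0 kcal/mol reaction energy in electronic energy between the minima at the two ends of the path at B3LYP-D3(BJ)/def2-SVP in the gas phase. On the same geometries the more reliable ωB97M-V/def2-TZVP gives this step a reaction energy of -50.5 kcal/mol.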